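A four-membered ring with two formal charges in it: the forecaster thought at once of an opening that cancels them. I start from the same drawing, `C=C1[C-:4](O)[C:8](=[CH2:6])[NH+:1]1C`. C4 carries the negative charge and a hydroxyl group. Next to it sits C8, which bears the exocyclic methylene C6 and is bonded to N1. N1 is the positively charged ring nitrogen, with a methyl group and a hydrogen on it. The product is `C=C([C:4](O)=[C:8]=[CH2:6])[NH:1]C`. I compare the two drawings. The ring is gone. N1-C8 breaks. C4-C8 rises to a double bond. C8 now stands in the middle of a cumulated pair of double bonds, and N1 is neutral.

Now the forecaster's line of thought, step by step. The forecaster pictured the lone pair on C4 pushing toward C8 while nitrogen leaves with the electrons of the breaking bond. It reasoned that opening the small ring and cancelling two separated charges should release a great deal of energy. The forecaster judged the anionic carbon to be only weakly stabilised by its neighbours. It thought that the charged nitrogen would leave readily once the lone pair lines up with the breaking bond. The cost, in the forecaster's view, would come from distorting the ring for that overlap and from starting to straighten the three-carbon unit. The barrier was therefore expected to be small. The forecaster reasoned that so strongly releasing a step should have a transition state close to the starting ring. It expected the breaking bond to be only partly stretched there.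

Next, what the calculation gives. I take geometry before energy. The bond to watch is the one between nitrogen and C8. The calculation gives N1-C8 measuring 1.52 Å at the reactant end of the path and N1-C8 measuring 1.76 Å at the transition state. I want to know how much bonding remains. For that I need definitions: the bond orders are of Wiberg's kind, in the IAO basis and the charges are IAO charges, at B3LYP-D3(BJ)/def2-SVP. The calculation gives a bond order of 0.59 for N1-C8 at the transition state, and N1-C8 has made 33% of its change in bond order. The two carbon-carbon bonds at C8 come next, with a bond order of 1.43 for C4-C8 and a bond order of 1.65 for C6-C8. Then the charge on nitrogen: the calculation gives a charge of -0.06 e on N1 at the reactant end of the path and a charge of -0.15 e on N1 at the transition state. On the course of the path, along the path the bonds change in one stage. The saddle point has a single imaginary frequency of 551i cm-1.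

Now the energies. The convention comes in here: the level is ωB97M-V/def2-TZVP//B3LYP-D3(BJ)/def2-SVP in the gas phase and the energies are given in electronic energy, unless something else is named; a barrier is counted from the minimum at the reactant end of the path. For the climb the calculation gives a barrier of 10.2 kcal/mol in electronic energy above the minimum at the reactant end of the path at ωB97M-V/def2-TZVP//B3LYP-D3(BJ)/def2-SVP in the gas phase. For the whole step it gives a reaction energy of -30.0 kcal/mol in electronic energy between the minima at the two ends of the path at ωB97M-V/def2-TZVP//B3LYP-D3(BJ)/def2-SVP in the gas phase.

I go through the items one at a time. On the position of the saddle point: the blind forecast that the transition state would be early holds: the saddle point is early. On the breaking bond: the blind forecast of 1.95 Å for N1-C8 at the transition state came out 0.19 Å too long. On the barrier: the blind forecast of 6.0 kcal/mol for the barrier in electronic energy above the minimum at the reactant end of the path at ωB97M-V/def2-TZVP//B3LYP-D3(BJ)/def2-SVP in the gas phase came out 4.2 kcal/mol too low.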